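Three bonds have to change in `O=C(C(F)(F)F)[C:1]1([C:6](=[O:2])[N-:8][Cl:7])CC1>>O=C(C(F)(F)F)[C:1]1([N:8]=[C:6]=[O:2])CC1.[Cl-:7]`: C1-N8 forms, C1-C6 breaks and N8-Cl7 breaks. C1 is a carbon of a three-membered ring, and it also bears a carbonyl group capped by a trifluoromethyl group, drawn alike on both sides. C6 carries O2 as its carbonyl oxygen, and N8 holds the formal negative charge beside Cl7. On the right of the arrow, C6-N8 has risen to a double bond, and Cl7 stands apart as a chloride ion.

The step drawn here, read from left to right, is a Hofmann rearrangement of an N-haloamide anion to an isocyanate and a halide ion.

How high is the saddle point between these two ends? And since one saddle point can be quoted as several correct numbers, which number is meant by "the barrier", and how far does each kind of energy place it from the others?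

One convention serves from here on: unless something else is named, barriers are counted from the reactant at its lowest located minimum and given in electronic energy, in a conductor-like polarizable continuum model of water, at ωB97M-V/def2-TZVP//B3LYP-D3(BJ)/ma-def2-SVP (with p functions on hydrogen); the geometries were optimised in that medium too. The step faces a barrier of 25.7 kcal/mol at ωB97M-V/def2-TZVP//B3LYP-D3(BJ)/ma-def2-SVP (with p functions on hydrogen) in a conductor-like polarizable continuum model of water, in electronic energy, above the reactant at its lowest located minimum.

What happens to that number once the vibrations of the nuclei enter? Zero-point energy is the vibrational energy that a molecule keeps even in its lowest quantum state, and a minimum and a saddle point each have their own. With this term included, the step faces a barrier of 23.9 kcal/mol at ωB97M-V/def2-TZVP//B3LYP-D3(BJ)/ma-def2-SVP (with p functions on hydrogen) in a conductor-like polarizable continuum model of water, in electronic energy with zero-point energy, above the reactant at its lowest located minimum. Seen from the level of the geometries, the barrier, counted from the reactant at its lowest located minimum, falls by 1.8 kcal/mol when electronic energy with zero-point energy takes the place of electronic energy at B3LYP-D3(BJ)/ma-def2-SVP (with p functions on hydrogen) in a conductor-like polarizable continuum model of water.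

Where does the enthalpy place the saddle point? The calculation has a barrier of 24.1 kcal/mol at ωB97M-V/def2-TZVP//B3LYP-D3(BJ)/ma-def2-SVP (with p functions on hydrogen) in a conductor-like polarizable continuum model of water, in enthalpy, above the reactant at its lowest located minimum.

The next question concerns free energy, taken at first with every vibration harmonic. For this treatment the step has a barrier of 23.6 kcal/mol at ωB97M-V/def2-TZVP//B3LYP-D3(BJ)/ma-def2-SVP (with p functions on hydrogen) in a conductor-like polarizable continuum model of water, in free energy (harmonic, 1 atm), above the reactant at its lowest located minimum. Seen again from the level of the geometries, the barrier, counted from the reactant at its lowest located minimum, falls by 2.1 kcal/mol when free energy (harmonic, 1 atm) takes the place of electronic energy at B3LYP-D3(BJ)/ma-def2-SVP (with p functions on hydrogen) in a conductor-like polarizable continuum model of water.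

How much hangs on the treatment of the low modes? With the correction after Grimme, the step has a barrier of 23.6 kcal/mol at ωB97M-V/def2-TZVP//B3LYP-D3(BJ)/ma-def2-SVP (with p functions on hydrogen) in a conductor-like polarizable continuum model of water, in free energy (low modes after Grimme, 1 atm), above the reactant at its lowest located minimum.

That leaves the standard state. Keeping the low modes after Grimme and changing the standard state, the step has a barrier of 23.6 kcal/mol at ωB97M-V/def2-TZVP//B3LYP-D3(BJ)/ma-def2-SVP (with p functions on hydrogen) in a conductor-like polarizable continuum model of water, in free energy (low modes after Grimme, 1 M), above the reactant at its lowest located minimum. With harmonic modes and that same standard state, it has a barrier of 23.6 kcal/mol at ωB97M-V/def2-TZVP//B3LYP-D3(BJ)/ma-def2-SVP (with p functions on hydrogen) in a conductor-like polarizable continuum model of water, in free energy (harmonic, 1 M), above the reactant at its lowest located minimum.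

Where does the step lead, once the isocyanate and the chloride ion have formed?

The step has a -43.2 kcal/mol reaction energy at B3LYP-D3(BJ)/ma-def2-SVP (with p functions on hydrogen) in a conductor-like polarizable continuum model of water, in electronic energy, between the minima at the two ends of the path.

The step also has a -35.1 kcal/mol reaction energy at ωB97M-V/def2-TZVP//B3LYP-D3(BJ)/ma-def2-SVP (with p functions on hydrogen) in a conductor-like polarizable continuum model of water, in electronic energy, between the minima at the two ends of the path.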